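Notes to self on this step. The forecaster could see the two structures, the bonds that change, the level, the medium and what was asked. It could see no number from the calculation. The step as drawn: `N#CC[N:1]=[N+:4]=[N-:5].COC[CH:8]=[C:9](C)C>>COC[C@H:8]1[N:1](CC#N)[N:4]=[N:5][C:9]1(C)C`.

The step drawn here, read from left to right, is a 1,3-dipolar cycloaddition of an azide to an alkene.

Partner A is `N#CC[N:1]=[N+:4]=[N-:5]`, which bears N1, N4 and N5, and partner B is `COC[CH:8]=[C:9](C)C`, which bears C8 and C9. Reading the drawing: N1 carries the cyanomethyl group, and N5 is the terminal nitrogen with no substituent. C8 carries the methoxymethyl group and a hydrogen, and C9 carries two methyl groups. N1-C8 forms and N5-C9 forms. N1-N4 drops to a single bond, and C8-C9 drops to a single bond. In the product, N1, N4, N5, C9 and C8 make a ring of five atoms.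

Now the forecaster's line of thought. The forecaster reasoned that partner B would act largely as the nucleophile. It pictured electron density going from C8 toward N1 as N5 binds C9. It reasoned that the cyano group would pull density away from the azide unit and lower the barrier somewhat. It expected the two methyl groups on C9 to push the barrier up. It expected no real help from the methoxymethyl group. The forecaster concluded that the barrier above the complex would end up somewhat elevated by the methyl groups. It expected N1-C8 to be the shorter forming bond, since C8 carries fewer groups. It expected N5-C9 to be the longer one, at the carbon with the two methyl groups. The forecaster concluded that the transition state would be central.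

On to the saddle point itself. The optimised structure has a single imaginary frequency of 362i cm-1, and the path has a single stage.

Take the bond at C8. The path ends on N1-C8 measuring 1.47 Å at the product end of the path, and the saddle point has N1-C8 measuring 2.21 Å at the transition state. The forecast of 2.15 Å for N1-C8 was 0.06 Å too short, which counts as a hit.

Then the bond at C9. The path ends on N5-C9 measuring 1.50 Å at the product end of the path, and the saddle point has N5-C9 measuring 2.16 Å at the transition state. The forecast of 2.40 Å for N5-C9 was 0.24 Å too long.

Set side by side, N1-C8 at the transition state, 2.21 Å, is longer than N5-C9, 2.16 Å. The motion across the saddle point can be split between the same two bonds: of the stretching of the two forming bonds in the imaginary mode, N1-C8 makes up 40%, and of the stretching of the two forming bonds in the imaginary mode, N5-C9 makes up 60%.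

Energies next. Energies are given in electronic energy at ωB97M-V/def2-TZVP//B3LYP-D3(BJ)/def2-SVP in the gas phase and a barrier is counted from the complex of the two partners, unless something else is named. The orbitals of the two partners are the next thing to read, and the gap from the HOMO of partner A to the LUMO of partner B at B3LYP-D3(BJ)/def2-SVP, 8.3 eV, is larger than the gap from the HOMO of partner B to the LUMO of partner A at B3LYP-D3(BJ)/def2-SVP, 4.9 eV. Now the cost of reaching the saddle point: the electronic distortion energy of partner B at B3LYP-D3(BJ)/def2-SVP in the gas phase, 8.7 kcal/mol, is smaller than that of partner A, 21.5 kcal/mol. Against this cost stands an electronic interaction energy of -22.8 kcal/mol between the two distorted partners at the transition state at B3LYP-D3(BJ)/def2-SVP in the gas phase.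

Now the height of the climb from the complex. On the geometries optimised at B3LYP-D3(BJ)/def2-SVP, the saddle point's and those of the minima on both sides, the barrier in electronic energy above the complex of the two partners in the gas phase comes to 19.8 kcal/mol at B3LYP-D3(BJ)/def2-SVP, 21.6 kcal/mol at B3LYP/6-31G(d), 21.8 kcal/mol at PBE0-D3(BJ)/def2-TZVP, 24.3 kcal/mol at ωB97X-D/6-311+G(d,p) and 24.1 kcal/mol at ωB97M-V/def2-TZVP. The blind forecast of 20.5 kcal/mol for the barrier in electronic energy above the complex of the two partners at ωB97M-V/def2-TZVP//B3LYP-D3(BJ)/def2-SVP in the gas phase was 3.6 kcal/mol too low.

The whole step, from one end of the path to the other, comes to a -28.8 kcal/mol reaction energy in electronic energy between the minima at the two ends of the path at ωB97M-V/def2-TZVP//B3LYP-D3(BJ)/def2-SVP in the gas phase.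

Last question: what does the saddle point look like? By bond order is meant the Wiberg bond order in the IAO basis, by charge the IAO charge, at B3LYP-D3(BJ)/def2-SVP. For the two new bonds, the bond order of N1-C8 at the transition state, 0.29, and that of N5-C9, 0.33, are about the same. The bonds of the two partners stand at an N1-N4 bond order of 1.40 at the transition state, a C8-C9 bond order of 1.50 and an N4-N5 bond order of 2.10.

Measured against the whole path, N1-C8 has made 30% of its change in bond order, and N5-C9 has made 34% of its change in bond order. Over the pair, the two forming bonds have made 32% of their change in bond order on average. The calculation also has a synchronicity of 0.93 at the transition state.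

On the position along the path: the blind forecast that the transition state would be central does not hold: this is an early transition state.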